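A: The forecaster saw only this: `CO[C:7]1(OC)[N:6]=[N:3][C:1](CC#N)(CC#N)[O:5]1>>CO[C:7](OC)=[O+:5][C-:1](CC#N)CC#N.[N:6]#[N:3]`. Its first thought was that the substituents would make the two ring cleavages unequal.

B: What is the step, as drawn?

A: As drawn, from left to right, this step is a loss of dinitrogen from a 2,5-dihydro-1,3,4-oxadiazole to a short-lived carbonyl ylide.

B: And what sits on the two ring carbons?

A: C7 carries two methoxy groups and is bonded to N6 and O5. C1 carries two cyanomethyl groups and is bonded to N3 and O5. C7-N6 and N3-C1 are the bonds that break.

B: What did the forecaster make of C7?

A: The forecaster reasoned that the methoxy groups would stabilize positive charge on C7 once the nitrogen left. It concluded that C7-N6 should stretch farthest and come close to broken at the transition state.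

B: And of C1?

A: The forecaster argued that the cyano groups would help a carbanion at C1 by induction alone, so N3-C1 should stretch only moderately.

B: Where on the path would that put the transition state?

A: The forecaster reasoned that the release of dinitrogen would give a large driving force, so the transition state should not be late. It also thought that the ring would have to open considerably before the nitrogen pair could leave, so the transition state should not be early either. The forecaster concluded that it would be central, with a clearly asymmetric geometry.

B: And the barrier?

A: The forecaster reasoned that the ylide would be only moderately stabilized and judged the barrier from that.

B: Now the calculation. What are the two bonds like at the start?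

A: The optimised path begins with C7-N6 measuring 1.52 Å at the reactant end of the path and N3-C1 measuring 1.50 Å.

B: And at the saddle point?

A: The optimised structure has C7-N6 measuring 2.29 Å at the transition state. The forecast of 2.10 Å for C7-N6 is 0.19 Å shorter than the calculated value.

B: The other breaking bond?

A: Here we find N3-C1 measuring 2.34 Å. The forecast of 1.72 Å for N3-C1 is 0.62 Å shorter than the calculated value. Bond orders are Wiberg bond orders in the IAO basis and charges are IAO charges, at B3LYP-D3(BJ)/def2-SVP.

B: How far have the two breaking bonds come?

A: The saddle point carries a C7-N6 bond order of 0.17 at the transition state and an N3-C1 bond order of 0.26. Beside them stand a C7-O5 bond order of 1.21 and an N6-N3 bond order of 2.68. C7-N6 has made 82% of its change in bond order, and N3-C1 has made 77% of its change in bond order. On average the two breaking bonds stand at 80% of their change in bond order. The blind forecast that the transition state would be central does not hold: this is a late transition state.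

B: What do the two ring carbons carry in charge?

A: The calculation has C7 with a charge of 0.61 e at the reactant end of the path and C7 with a charge of 0.57 e at the transition state. On the other carbon it has C1 with a charge of 0.30 e at the reactant end of the path and C1 with a charge of 0.04 e at the transition state.

B: Then the energies.

A: Barriers are counted from the reactant at its lowest located minimum; unless something else is named they are given in free energy (low modes after Grimme, 1 M), in the gas phase, at ωB97M-V/def2-TZVP//B3LYP-D3(BJ)/def2-SVP. The step as drawn comes with a reaction energy of 14.0 kcal/mol in free energy (low modes after Grimme, 1 M) between the separate, relaxed molecules of the two sides at ωB97M-V/def2-TZVP//B3LYP-D3(BJ)/def2-SVP in the gas phase. At this level the step is uphill, so the forecaster's guess of a large driving force does not hold.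

B: And the climb to the saddle point?

A: The calculation arrives at a 31.8 kcal/mol barrier in free energy (low modes after Grimme, 1 M) above the reactant at its lowest located minimum at ωB97M-V/def2-TZVP//B3LYP-D3(BJ)/def2-SVP in the gas phase. The blind forecast of 27.0 kcal/mol for the barrier in free energy (low modes after Grimme, 1 M) above the reactant at its lowest located minimum at ωB97M-V/def2-TZVP//B3LYP-D3(BJ)/def2-SVP in the gas phase lies 4.8 kcal/mol under the calculated value.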